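Our forecaster sees the structures and the bonds that change, the level and the medium, and it sees none of the calculation's numbers. Let us write the step on the board, as it had it: `C1(CC1)(C[N:3](CCC[CH2:6][Br:7])Cc1ccc(c2c1nccc2)Cl)S(C)(=O)=O>>c12ncccc2c(Cl)ccc1C[N+:3]1(CC2(CC2)S(=O)(=O)C)[CH2:6]CCC1.[Br-:7]`. This is a cyclisation in which an amine drives out bromide from its own chain.

Let us take the drawing slowly. In the reactant N3 is a neutral nitrogen bonded to three carbons. One of these opens a chain of four carbons that ends at C6, and C6 carries Br7. The other two carbons link N3 to the cyclopropane ring with its sulfonyl group and to the chlorinated fused ring system. N3-C6 forms and C6-Br7 breaks. The main product holds a five-membered ring around a positively charged nitrogen, and the second product is bromide.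

Now we follow the forecaster's thinking. The forecaster reasoned that a neutral molecule would give an ion pair, and that in the gas phase nothing would ease this separation of charge. It concluded that the transition state should be late, with much of the charge developed. The forecaster judged C6 an open primary carbon and bromide a good leaving group. It expected the groups around N3 to cost the nitrogen some of its nucleophilicity. The forecaster argued that the large polarizable framework would help to carry the developing charges. It concluded that these effects would partly offset each other in the barrier. For the geometry, the late character should stretch C6-Br7 beyond its normal length. The forecaster pictured N3-C6 as well formed, though longer than in a finished ammonium.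

Now we turn to the calculation. OrbMol v2 (a neural network potential) gave both energies and geometries. Barriers start from the path's first minimum, as gas-phase electronic energy.

How high is the climb? We write down a 26.0 kcal/mol barrier. The blind forecast of 25.0 kcal/mol for the barrier turned out 1.0 kcal/mol too low. For the energy of the products, the calculation finds an 8.9 kcal/mol reaction energy, between the minima at either end, the products lying together as an ion pair. The path was traced from a single starting conformer.

Next we look at the two bonds. GFN2-xTB yielded the bond orders, of Wiberg's kind. How far have they changed at the transition state? We read an N3-C6 bond order of 0.34 in the transition structure beside a C6-Br7 bond order of 0.52.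

What are these bonds as distances? Let us take the breaking bond. The reactant has C6-Br7 at 1.95 Å at the reactant end of the path. At the saddle point, the optimised structure has a C6-Br7 distance of 2.54 Å at the transition state. The forecast of 2.52 Å for C6-Br7 ended up 0.02 Å too short.

The remaining bond goes on the board now. The product has an N3-C6 length of 1.53 Å at the product end of the path. At the saddle point we find an N3-C6 length of 2.03 Å in the transition state. The forecast of 2.05 Å for N3-C6 was 0.02 Å too long. The potential approximates ωB97M-V with def2-TZVPD. The reaction energy is uphill only because nothing solvates the ions in the gas phase: in a polar solvent such a ring closure runs downhill, to the ammonium salt.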